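To get from left to right in `C[S@@:5](=O)[O:3][CH2:7][C:4]#[C:2]c1ccncc1>>C[S@@:5](=O)(=[O:3])[C:2](c1ccncc1)=[C:4]=[CH2:7]`, you have to make C2-S5 and break C7-O3. As drawn, from left to right, this step is a [2,3] rearrangement of a propargyl sulfinate to an allenyl sulfone. What is the reactant? It is a sulfinate ester: S5 carries a methyl group, a doubly bonded oxygen and O3, O3 is bonded to the methylene carbon C7, and C7 is bonded to C4, one end of the alkyne C2-C4. What sits on C2? You find a pyridine ring there, joined through the ring carbon opposite its nitrogen. And the product? Here S5 is a sulfone sulfur, bearing the methyl group, C2 and two doubly bonded oxygens, one of them O3. C2 is the substituted end of an allene that runs through C4 to C7, now a terminal methylene carbon. What becomes of the remaining bonds? C2-C4 drops from a triple to a double bond, C4-C7 rises to a double bond, and O3-S5 rises to a double bond. At the saddle point the reacting atoms form a ring of five atoms. The level is B3LYP-D3(BJ)/def2-SVP throughout, and the kind of energy is electronic; no structure was relaxed in a solvent model: each such model acts on the gas-phase geometries as they are; each barrier stands above the reactant at its lowest located minimum. This step's barrier stands at 33.0 kcal/mol in the gas phase and at 31.4 kcal/mol in a conductor-like polarizable continuum model of toluene; that makes a shift of -1.6 kcal/mol. In the class as counted, 79 steps, the median of the shifts is -1.0 kcal/mol, and -1.6 kcal/mol to -0.7 kcal/mol is the span of eight in ten; this step belongs to those counted and lies at the lower edge of that span. Where a further step of this class comes in, its barrier in the gas phase less 1.0 kcal/mol stands for the one in the conductor-like model of toluene; the margin on that is 0.6 kcal/mol (so far does the span reach from its median); the margin takes up the spread of the shift: how near a continuum model comes to a real solvent is another matter; at 0.6 kcal/mol the margin is over half of the median's 1.0 kcal/mol: the rule says which way the barrier shifts rather than how far. Taking this step as the case, 33.0 kcal/mol less 1.0 kcal/mol is 32.0 kcal/mol, and the calculation in the conductor-like model of toluene has 31.4 kcal/mol, a distance of 0.6 kcal/mol, inside the margin; with nothing taken off the gap would be 1.6 kcal/mol. The def2-SVP basis is too small for the bonds of oxidised sulfur. On the same geometries the more reliable ωB97M-V/def2-TZVP gives this step a gas-phase barrier of 27.3 kcal/mol.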